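In the nitrone `CC(=O)/[CH:8]=[N+:2](/C)[O-:3]`, an acetyl group and one hydrogen stand on C8. A double bond joins C8 to N2, which bears a methyl group and, as drawn, a formal positive charge. N2 is singly bonded to O3, the oxygen end of the molecule, which bears a formal negative charge and no other substituent. The other reactant is the alkyne `FC(F)(F)[C:9]#[CH:5]`. Its triple bond joins C9, which bears a trifluoromethyl group, to C5, the terminal carbon, which bears one hydrogen. The reacting atoms are therefore a chain of three from the nitrone, C8, N2 and O3, and a pair from the alkyne, C5 and C9.

The ends of the chain add across the triple bond. C8-C5 forms between the acetyl-bearing carbon and the terminal alkyne carbon, and O3-C9 forms between the oxygen and the carbon bearing the trifluoromethyl group. In the same step, C8-N2 drops to a single bond and C5-C9 drops to a double bond.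

The product, `CC(=O)[C@@H:8]1[N:2](C)[O:3][C:9](C(F)(F)F)=[CH:5]1`, contains a five-membered ring that runs from C8 through N2, O3, C9 and C5 and back to C8. The acetyl group stays on C8, which is now a saturated ring carbon with one hydrogen and a defined configuration as drawn. The methyl group stays on N2, now a neutral ring nitrogen, and O3 is a neutral ring oxygen between N2 and C9. The trifluoromethyl group stays on C9, one end of the ring double bond. C5, the other end, keeps its hydrogen and stands between the two carbons that carry the acetyl and trifluoromethyl groups.

This reaction's class has a card, which rests on 34 reactions of our own computing; each is, as drawn, a 1,3-dipolar cycloaddition of a nitrone to an alkyne, and has a path that joins its two ends; all of them are computed here along the path that bonds the substituted carbon of the alkyne to the oxygen end of the dipole, and vary in the group on the nitrone's carbon and in the group on the triple bond. At ωB97M-V/def2-TZVP//B3LYP-D3(BJ)/def2-SVP in the gas phase, all energies are electronic; a barrier counts from the separated molecules. The card's barriers have a median of 10.7 kcal/mol; eight of ten lie between 8.3 kcal/mol and 14.9 kcal/mol. With each member left out in turn, the median of the others misses its barrier by 1.8 kcal/mol on the mean and comes within two kcal/mol for 65% of them. For this reaction the estimate, the median of the other members, is 10.7 kcal/mol. Calculated, the barrier is 8.1 kcal/mol. Among the card's barriers this one lies under the lower end of the span that holds eight of ten. The estimate missed by 2.6 kcal/mol, too high; that is larger than the card's mean error of 1.8 kcal/mol. At the saddle point, for C8-C5 the card's middle eight tenths run from 2.05 Å to 2.23 Å, the card's estimate is 2.17 Å, the calculated length 2.19 Å; for O3-C9 the card's middle eight tenths run from 2.03 Å to 2.27 Å, the card's estimate is 2.11 Å, the calculated length 2.07 Å. Judged by how far the bond changes have come, the transition state is early.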